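Which bond moves first in this step, the one to sulfur or the one to oxygen?

I start from the drawing: `O=[S@:2](c1ccoc1)[O:3][CH2:6][CH:1]=[CH2:8]>>O=[S@@:2](c1ccoc1)([CH2:8][CH:1]=[CH2:6])=[O:3]`. The step drawn here, read from left to right, is a [2,3] rearrangement of an allyl sulfinate to an allyl sulfone.

I read the left side atom by atom. S2 carries an oxo group, a furan ring and O3. O3 carries the allyl chain: C6, then C1, then C8, with the double bond at the C8 end. On the right side, S2 holds C8, and O3 is bonded to sulfur alone. So C8-S2 forms and C6-O3 breaks. The chain has to move its double bond: C1-C6 rises to a double bond and C8-C1 drops to a single bond. O3-S2 rises to a double bond as well. That is the full list of changes I can read off the drawing. Now I have my questions. Does all this happen in one stage or in two? How long are the two key bonds at the saddle point? Where does that point lie between the two ends?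

I take the stages now. Along the path the bonds change in one stage. In the calculation the reacting atoms S2, O3, C6, C1 and C8 form a ring of five atoms at the transition state.

Next, the geometry of that point. The saddle point shows lengths of 2.52 Å for C8-S2 and 2.04 Å for C6-O3 at the transition state. I need both ends of the path for comparison. The path starts with C6-O3 measuring 1.43 Å at the reactant end of the path, and it ends with C8-S2 measuring 1.84 Å at the product end of the path.

Lengths alone leave me short, so I switch to bond orders. Charges are IAO charges and bond orders are Wiberg bond orders in the IAO basis, at B3LYP-D3(BJ)/def2-SVP. C6-O3 stands at 60% of its change in bond order at the transition state, and C8-S2 stands at 31% of its change in bond order. So which bond moves first? Along the path C8-S2 lags behind C6-O3. What about the chain? The saddle point has C1-C6 with a bond order of 1.42 at the transition state and C8-C1 with a bond order of 1.51. And the position on the path? The two forming and breaking bonds have made 46% of their change in bond order on average, and this is a central transition state.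

Where does the charge go as O3 parts from C6? The calculation places -0.57 e on O3 at the reactant end of the path and -0.74 e on O3 at the transition state. Beside these stand 1.26 e on S2 at the reactant end of the path and 1.47 e on S2 at the transition state.

Now the energy. How high is the climb? Unless something else is named, barriers are counted from the minimum at the reactant end of the path and given in enthalpy, in the gas phase, at ωB97M-V/def2-TZVP//B3LYP-D3(BJ)/def2-SVP. The calculation gives a 33.9 kcal/mol barrier at ωB97M-V/def2-TZVP//B3LYP-D3(BJ)/def2-SVP in the gas phase, in enthalpy, above the minimum at the reactant end of the path.

What does a continuum medium change? At B3LYP-D3(BJ)/def2-SVP, in electronic energy, the SMD (solvation model based on density) continuum model of acetonitrile in place of the gas phase lowers the barrier, counted from the reactant at its lowest located minimum, by 2.6 kcal/mol.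

One question remains: where does the step end? The computed answer is a -12.4 kcal/mol reaction energy at ωB97M-V/def2-TZVP//B3LYP-D3(BJ)/def2-SVP in the gas phase, in enthalpy, between the minima at the two ends of the path.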